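`[CH2:7]=[NH+:9][CH2-:8].N#CC[CH:6]=[CH2:4]>>N#CC[C@H:6]1[CH2:8][NH:9][CH2:7][CH2:4]1`

`[CH2:7]=[NH+:9][CH2-:8].C[CH:6]=[CH2:4]>>C[C@@H:6]1[CH2:8][NH:9][CH2:7][CH2:4]1`

One class holds both reactions shown: taken from left to right as drawn, either one is a 1,3-dipolar cycloaddition of an azomethine ylide to an alkene.

One group is changed: the cyanomethyl member carries a cyanomethyl group on C6, where the methyl member carries a methyl group. The left-hand side of each reaction holds two molecules: the azomethine ylide, with a double bond between C7 and N9, a single bond between N9 and C8 and formal charges on those two atoms, and the alkene, with a double bond between C4 and C6. The right-hand side holds one uncharged molecule, a saturated five-membered ring of C4, C6, C8, N9 and C7. In both reactions, the C7-C4 bond and the C8-C6 bond are new. No pair of atoms loses its connection: C4-C6 drops to a single bond, and C7-N9 drops to a single bond. The changed group stands on the alkene carbon C6 on the left-hand side and on the ring carbon C6, bonded to C8, on the right-hand side: on an atom whose bonds change.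

Two reaction energies within 1.0 kcal/mol of each other are too close to call; otherwise the more negative one is named as the lower; a reaction energy is, for both members, the difference between the separate, relaxed molecules of the two sides, left-hand side subtracted from right-hand side; only the level changes; the reaction energies stay electronic and in the gas phase; at neither level is a structure relaxed again: reactants and products stand as optimised at B3LYP-D3(BJ)/def2-SVP.

The cyanomethyl member has a reaction energy of -71.9 kcal/mol at M06-2X/def2-TZVP, the methyl member one of -69.1 kcal/mol; the difference comes to 2.8 kcal/mol, and the lower value belongs to the cyanomethyl member.

At ωB97M-V/def2-TZVP the cyanomethyl member shows a reaction energy of -74.8 kcal/mol, the methyl member one of -72.0 kcal/mol, so that the cyanomethyl member lies 2.8 kcal/mol lower.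

The difference, the methyl member's reaction energy less the cyanomethyl member's, is itself a reaction energy: that of a formal exchange, the methyl member's reaction run forwards and the cyanomethyl member's run backwards.

Putting ωB97M-V/def2-TZVP in place of M06-2X/def2-TZVP shifts the cyanomethyl member's reaction energy by -2.9 kcal/mol and the methyl member's by -2.9 kcal/mol; the difference is +2.8 kcal/mol both times: unchanged to the tenth.

For this class the count runs over 603 pairs, which draw on 487 reactions: the median sizes are 4.4 kcal/mol for the shift of a reaction energy and 0.3 kcal/mol for the change of a difference; in eight pairs out of ten the change stays at 0.7 kcal/mol or less; a lower member is named at M06-2X/def2-TZVP in 473 pairs; at ωB97M-V/def2-TZVP that member stays lower in 445, gives way in none, and the call is too close in 28; this pair is one of the pairs counted for the class.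

If a pair is a new one of this class, carry the difference at M06-2X/def2-TZVP over unchanged; eight times out of ten the difference at ωB97M-V/def2-TZVP lies within 0.7 kcal/mol of that; the ranking is kept in 445 of 473 ranked pairs; a difference changes by 0.3 kcal/mol in the median, a reaction energy on its own shifts by 4.4 kcal/mol: at least twice as much; the counts compare one setting with the other and give no verdict on either level.

In this pair the difference is the same to the tenth at both settings, within the rule's 0.7 kcal/mol; at M06-2X/def2-TZVP as at ωB97M-V/def2-TZVP, the lower reaction energy belongs to the cyanomethyl member.

How often such an estimate holds was counted on some computed cases of the class; for further cases it may hold less often.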